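Three bonds have to be made or broken in `c1ccc([S@:9]([S:8][CH3:5])=[O:1])nc1>>[CH2:5]=[S:8].c1ccc([S:9][OH:1])nc1`: H5-O1 forms, H5-C5 breaks and S8-S9 breaks. The step drawn here, read from left to right, is a syn elimination of a thiosulfinate over five centres, giving a thiocarbonyl compound and a sulfenic acid. The reactant holds two sulfur atoms in different surroundings. S9 is a stereocentre, drawn with a defined configuration. It carries O1 through a double bond, S8 through a single bond, and a carbon of a pyridine ring, namely the ring carbon next to the ring nitrogen. The pyridine ring has six atoms. S8 carries a methyl group, whose carbon is C5, and H5 is one of the three hydrogens on C5. The product side holds two separate molecules. One is thioformaldehyde, in which C5 bears two hydrogens. C5-S8 rises to a double bond. The other is the sulfenic acid of the pyridine ring. H5 passes from C5 to O1, and S9-O1 drops to a single bond. In this acid S9 is bonded to two atoms, O1 and the ring carbon, and it is no stereocentre. A reaction energy is the difference between the separate, relaxed molecules of the two sides; the geometries come from B3LYP-D3(BJ)/def2-SVP and stay the same at both levels; all energies are electronic energies in the gas phase. For this step the calculation gives a reaction energy of 10.6 kcal/mol at B3LYP/def2-SVP and of 16.9 kcal/mol at B3LYP-D3(BJ)/def2-SVP; that is a shift of +6.3 kcal/mol. For this class (83 counted steps), the median shift is +7.3 kcal/mol and eight of ten fall between +6.1 kcal/mol and +8.6 kcal/mol; among those counted, this step lies inside that span. For a further step of this class, its reaction energy at B3LYP/def2-SVP plus 7.3 kcal/mol stands for the one at B3LYP-D3(BJ)/def2-SVP, usually to within 1.3 kcal/mol, as far as that span reaches from the median; that margin is on the change of level alone. For this step the rule yields 10.6 kcal/mol plus 7.3 kcal/mol, that is 17.9 kcal/mol, where B3LYP-D3(BJ)/def2-SVP gives 16.9 kcal/mol, a gap of 1.0 kcal/mol, inside the margin.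

How often such an estimate holds was counted on some computed cases of the class; for further cases it may hold less often.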